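What could the forecaster see before any calculation? It could see the drawn reaction and the bonds that change, and it could see no energy, no length and no bond order. The drawing is this: `[CH:8]#[N+:6][S-:2].c1cncc([C:9]2=[CH:5]CCC2)c1>>c1cncc([C@:9]23CCC[C@H:5]2[S:2][N:6]=[CH:8]3)c1`. The step drawn here, read from left to right, is a 1,3-dipolar cycloaddition of a nitrile sulfide to an alkene. Partner A is `[CH:8]#[N+:6][S-:2]`, which bears S2, N6 and C8, and partner B is `[CH:5]1=[C:9](c2cccnc2)CCC1`, which bears C5 and C9. The drawing fixes the connections. C8 of partner A bonds to C9, the ring carbon that carries the pyridyl group. S2 bonds to C5, the ring carbon that carries a hydrogen. The product holds a five-membered ring with sulfur, nitrogen and three carbons in it. What has to be known lies beyond the drawing: how high the barrier stands, how long the forming bonds are at the transition state, and where on the path that point lies.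

The forecaster reasoned that nitrile sulfides would be reactive dipoles with a small orbital gap to alkenes, and that the electronic barrier should therefore stay low. The forecaster argued that joining two molecules into one ordered ring would add an entropic penalty in free energy. The forecaster also reasoned that the pyridyl group would lose its conjugation with the alkene at C9, and that this would raise the barrier. From these effects the forecaster inferred a figure for the barrier. The forecaster expected the carbon-carbon bond to form at a shorter separation than the carbon-sulfur bond, because of the larger size and more diffuse orbitals of sulfur. S2-C5 should therefore look the longer of the two. The forecaster reasoned that turning the alkene double bond into two single bonds would make the step strongly exothermic. The forecaster concluded that this exothermicity and the long forming bonds should mean an early transition state.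

So how long is the carbon-carbon contact? The optimised structure has a C8-C9 distance of 2.23 Å at the transition state. The forecast of 2.25 Å for C8-C9 is 0.02 Å longer than the calculated value and counts as a hit. And the sulfur contact? The same structure has an S2-C5 distance of 2.75 Å. The forecast of 2.45 Å for S2-C5 is 0.30 Å shorter than the calculated value. For scale, the calculation ends the path with a C8-C9 distance of 1.53 Å at the product end of the path and an S2-C5 distance of 1.86 Å.

The next question needs a definition: by bond order is meant the Wiberg bond order in the IAO basis, by charge the IAO charge, at B3LYP-D3(BJ)/def2-SVP. How far have the bonds come? The computed structure carries a bond order of 0.27 for C8-C9 at the transition state and a bond order of 0.26 for S2-C5. Beside these stand a bond order of 2.24 for C8-N6 and a bond order of 1.52 for C9-C5. C8-C9 has made 28% of its change in bond order, and S2-C5 has made 27% of its change in bond order. Do the two keep pace? At the transition state, C8-C9 and S2-C5 are about equally far along, with a synchronicity of 0.97 at the transition state. The two forming bonds have made 28% of their change in bond order on average at the transition state. The blind forecast that the transition state would be early holds: this is an early transition state.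

What does it cost to reach that point? A convention comes first: what follows is free energy (low modes after Grimme, 1 atm) at ωB97M-V/def2-TZVP on geometries from B3LYP-D3(BJ)/def2-SVP in the gas phase wherever nothing else is named, with each barrier counted from the separated molecules. Which partner pays for the deformation? The electronic distortion energy of partner A at B3LYP-D3(BJ)/def2-SVP in the gas phase, 15.4 kcal/mol, is larger than that of partner B, 5.6 kcal/mol. And what comes back from the contact between them? The 15.4 kcal/mol of electronic energy to distort partner A, the 5.6 kcal/mol of electronic energy to distort partner B and the electronic interaction energy of -18.0 kcal/mol between them add up to the barrier of 3.0 kcal/mol in electronic energy above the separated molecules at B3LYP-D3(BJ)/def2-SVP in the gas phase. What separates the two ends of the step? The calculation places between them a reaction energy of -34.4 kcal/mol in free energy (low modes after Grimme, 1 atm) between the separate, relaxed molecules of the two sides at ωB97M-V/def2-TZVP//B3LYP-D3(BJ)/def2-SVP in the gas phase. One question remains: how high is the climb in free energy? The answer is a barrier of 20.6 kcal/mol in free energy (low modes after Grimme, 1 atm) above the separated molecules at ωB97M-V/def2-TZVP//B3LYP-D3(BJ)/def2-SVP in the gas phase. The blind forecast of 21.0 kcal/mol for the barrier in free energy (low modes after Grimme, 1 atm) above the separated molecules at ωB97M-V/def2-TZVP//B3LYP-D3(BJ)/def2-SVP in the gas phase lies 0.4 kcal/mol over the calculated value and counts as a hit.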